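The forecaster's first thought on seeing the structures would be the five-membered ring and its nitrogen-oxygen bond. I write the step down as drawn: `O=[c:9]1[o:4][n:5][c:8](-[c:1]2ccc(C3CC3)cc2)[o:2]1>>O=[C:9]=[O:4].c1c[c:1]([N:5]=[C:8]=[O:2])ccc1C1CC1`.

As drawn, from left to right, this step is a loss of carbon dioxide from a dioxazolone to an isocyanate (the Lossen type).

I read the drawing before anything else. The ring holds five atoms: C9, O4, N5, C8 and O2. C9 carries the carbonyl oxygen outside the ring. C8 carries the aryl ring through C1. That aryl ring has a cyclopropyl group para to C1. Now the products. C9 and O4 end up in carbon dioxide. N5, C8 and O2 end up in the isocyanate, and C1 sits on N5 there. So the bookkeeping is settled. C1-N5 forms. C1-C8, N5-O4 and C9-O2 break. Three bonds break and one forms.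

Now I follow the forecaster. It reasoned that N5-O4 would be the weakest link and the trigger. It expected that bond to be strongly stretched at the transition state. The forecaster reasoned that C9-O2 would stretch less, since its cleavage would wait until C9 could relax toward linear carbon dioxide. The forecaster pictured one bond largely broken and another just beginning. It concluded that the transition state would be central. The forecaster reasoned that four bonds reorganising in concert would cost energy, even with a leaving group as stable as carbon dioxide. It guessed a definite figure for that barrier.

I turn to the calculation and take one question at a time. The weak link comes up straight away. The optimised reactant has N5-O4 measuring 1.41 Å at the reactant end of the path. The saddle point has N5-O4 measuring 1.96 Å at the transition state.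

The forecast of 1.95 Å for N5-O4 is 0.01 Å shorter than the calculated value and counts as a hit.

Next I go across the ring. The reactant shows C9-O2 measuring 1.38 Å at the reactant end of the path. In the computed saddle point I find C9-O2 measuring 2.03 Å at the transition state.

The forecast of 1.60 Å for C9-O2 is 0.43 Å shorter than the calculated value.

Now the migrating carbon. The old link shows C1-C8 measuring 1.46 Å at the reactant end of the path, and the saddle point has C1-C8 measuring 1.52 Å at the transition state. The new link comes with C1-N5 measuring 2.12 Å, and the path closes with C1-N5 measuring 1.39 Å at the product end of the path.

I check what the saddle point does. It carries a single imaginary frequency of 451i cm-1. Which bonds move in that mode? Of the stretching of the four forming and breaking bonds in the imaginary mode, N5-O4 makes up 42%. Of the stretching of the four forming and breaking bonds in the imaginary mode, C1-C8 makes up 1%.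

I need a yardstick for how far each bond has come. Charges are IAO charges and bond orders are Wiberg bond orders in the IAO basis, at B3LYP-D3(BJ)/def2-SVP. I begin with the two bonds at the migrating carbon: C1-N5 stands at 17% of its change in bond order at the transition state, and C1-C8 stands at 21% of its change in bond order. Then I take the two ring bonds: N5-O4 stands at 66% of its change in bond order, and C9-O2 stands at 74% of its change in bond order. On average the four forming and breaking bonds stand at 45% of their change in bond order.

The blind forecast that the transition state would be central holds: this is a central transition state.

I want the sequence next. Along the path C1-N5 lags behind N5-O4, and along the path C9-O2 changes before C1-N5. Along the path the bonds change in one stage.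

Where does the charge sit? I compare each ring oxygen with itself. O2 goes from a charge of -0.30 e on O2 at the reactant end of the path to a charge of -0.45 e on O2 at the transition state. O4 goes from a charge of -0.21 e on O4 at the reactant end of the path to a charge of -0.32 e on O4 at the transition state.

Energy comes last, and I commit to that. Unless something else is named, an energy here is a free energy (harmonic, 1 M) at ωB97M-V/def2-TZVP on geometries from B3LYP-D3(BJ)/def2-SVP in the gas phase, and a barrier is counted from the minimum at the reactant end of the path. The step as a whole comes with a reaction energy of -46.2 kcal/mol in free energy (harmonic, 1 M) between the minima at the two ends of the path at ωB97M-V/def2-TZVP//B3LYP-D3(BJ)/def2-SVP in the gas phase. Now the height of the climb. With the saddle point and the minima on both sides kept as optimised at B3LYP-D3(BJ)/def2-SVP, the barrier in free energy (harmonic, 1 M) above the minimum at the reactant end of the path in the gas phase comes to 37.1 kcal/mol at B3LYP-D3(BJ)/def2-SVP, 32.5 kcal/mol at B3LYP-D3(BJ)/def2-TZVP, 42.2 kcal/mol at M06-2X/6-311+G(d,p), 41.0 kcal/mol at ωB97X-D/def2-TZVP and 40.2 kcal/mol at ωB97M-V/def2-TZVP.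

The blind forecast of 32.0 kcal/mol for the barrier in free energy (harmonic, 1 M) above the minimum at the reactant end of the path at ωB97M-V/def2-TZVP//B3LYP-D3(BJ)/def2-SVP in the gas phase lies 8.2 kcal/mol under the calculated value.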